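`C[OH:1].[H]/N=[C:7](/C)[C:6](=C)N=C`

The bonds to be made are C6-H1 and C7-O1, the bonds to be broken are O1-H1 and C7-C6, and the reaction that asks for them is `C[OH:1].[H]/N=[C:7](/C)[C:6](=C)N=C>>C=N[CH:6]=C.[H]/N=[C:7](/C)[O:1]C`. The bonds that change in this step: a carbon-hydrogen bond forms, a carbon-oxygen bond forms, a carbon-carbon bond breaks and a hydrogen-oxygen bond breaks; the members of its class, steps that start from two molecules, drawn from a public data set and recomputed here, share this pattern. The class takes in which changing bonds share an atom and leaves out all else in a structure; in size the members go up to 10 non-hydrogen atoms.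

One molecule is methanol, `C[OH:1]`, and O1 is its oxygen, which carries a methyl group and H1. The other molecule, `[H]/N=[C:7](/C)[C:6](=C)N=C`, is an open chain. C7 carries a methyl group and a doubly bonded nitrogen that bears one hydrogen. C6, joined to C7 by a single bond, carries a methylene end through a double bond and a nitrogen that is in turn double-bonded to a second methylene end. Neither of these two carbons bears a hydrogen, and no atom in either molecule has a formal charge. Read the way a synthetic chemist reads a scheme, the oxygen and hydrogen of the alcohol add across a carbon-carbon single bond, and the chain is cut in two. At the saddle point, O1, H1, C6 and C7 are the ring of four reacting atoms. The new molecule `C=[CH:6]N=C` has the former H1 on C6, and `[H]/N=[C:7](/C)[O:1]C` has the methoxy group of O1 on C7.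

Geometries from B3LYP-D3(BJ)/def2-SVP; on them electronic energies in the gas phase, barriers from the separated molecules. Between B3LYP/def2-SVP and B3LYP-D3(BJ)/def2-SVP this step's barrier moves by -5.5 kcal/mol: from 72.5 kcal/mol to 67.0 kcal/mol. That move has a median of -4.2 kcal/mol in its class (69 steps computed alike) and runs from -5.2 kcal/mol to -3.4 kcal/mol in eight of ten: this step lies under the lower end of that span. For a next step of this class computed alike, add the class's median to its barrier at B3LYP/def2-SVP and allow 1.0 kcal/mol either way for the barrier at B3LYP-D3(BJ)/def2-SVP: the sum lay that near in eight of ten or more of the steps counted. 5.5 kcal/mol is this step's miss with nothing added, 1.3 kcal/mol its miss with the median added (72.5 kcal/mol gives 68.3 kcal/mol, against 67.0 kcal/mol at B3LYP-D3(BJ)/def2-SVP); the second is outside the allowance. This step belongs to the 69 steps counted.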